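Start with what sits on the reacting atoms, as drawn: `[CH:1]#[N+:9][CH2-:6].CN(C)C(=O)[C:3](C)=[CH2:8]>>CN(C)C(=O)[C@@:3]1(C)[CH2:6][N:9]=[CH:1][CH2:8]1`. The step drawn here, read from left to right, is a 1,3-dipolar cycloaddition of a nitrile ylide to an alkene.

The left molecule, `[CH:1]#[N+:9][CH2-:6]`, is a chain of three atoms: C1, N9, C6. C1 carries one hydrogen and a triple bond to N9. N9 carries the formal plus charge and has only its two carbons as neighbours. C6 is a methylene end with the formal minus charge, singly bonded to N9. Each end of this chain bears hydrogen alone, with one hydrogen on C1 and two on C6.

The right molecule, `[CH2:8]=[C:3](C)C(=O)N(C)C`, has its double bond between C3 and C8. C8 is the bare end, a methylene with two hydrogens. C3 is the substituted end: it holds a methyl group and the carbonyl carbon of the dimethylamide group, and it has no hydrogen. The carbonyl oxygen and the amide nitrogen with its two methyl groups stand next to C3, one atom out from the reacting carbon.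

Which end meets which can be read from the labels. The hydrogen-bearing end of the chain meets the methylene of the alkene, and the methylene end of the chain meets the substituted carbon. C1-C8 forms. C6-C3 forms. C8-C3 drops to a single bond.

The product, `CN(C)C(=O)[C@:3]1(C)[CH2:8][CH:1]=[N:9][CH2:6]1`, holds a new five-membered ring, with C3, C6, N9, C1 and C8 in that order around it. Its one ring double bond lies between C1 and N9, and the formal charges are gone. C3 now bears four carbons, namely the methyl carbon, the amide carbonyl carbon, C6 and C8, and it is drawn with one configuration.

B3LYP-D3(BJ)/def2-SVP for energies, geometries and harmonic frequencies alike, ideal gases at 298.15 K and 1 atm each; in this class two molecules meet at the saddle point, and barriers count from the separated molecules. Added here are the changes in zero-point energy and thermal enthalpy and the entropy term, which is minus the temperature times the change in entropy. The barrier goes from 3.6 kcal/mol in electronic energy to 17.5 kcal/mol in free energy: by +13.9 kcal/mol. By itself the entropy term is +13.0 kcal/mol: two molecules that moved freely are one unit at the saddle point, and that motion is now vibration. 104 reactions counted for the class: a median correction of +13.2 kcal/mol, four in five between +12.6 kcal/mol and +13.8 kcal/mol; here it lies over that range. A margin of 0.6 kcal/mol around the electronic barrier plus 13.2 kcal/mol took in at least four in five of these reactions: keep it for a further reaction. This reaction's own sum, 16.8 kcal/mol, misses the computed 17.5 kcal/mol by 0.7 kcal/mol: outside the margin.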